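A: What the forecaster saw was this: `[N:8]12CCC(CC2)[C@@]2(C1)CN=C(CC(N2)=O)c1ccc(s1)Br.[Br:4][CH2:6]C=C>>C=C[CH2:6][N@+:8]12CC[C@H](CC1)[C@]1(CN=C(c3ccc(Br)s3)CC(=O)N1)C2.[Br-:4]`. The forecaster thought that the cage tied back the alkyl groups on N8 and left its lone pair exposed and strongly nucleophilic.

B: Name the step for me.

A: In kind, the step is a displacement of halide from an alkyl halide by a tertiary amine.

B: Then what did it make of the allyl bromide side?

A: The forecaster reasoned that the vinyl group would help the transition state through overlap with the breaking and forming bonds. It judged that bromide would be a good leaving group.

B: Those are the helpful features. What stood against them?

A: The forecaster argued that two neutral molecules would have to reach a strongly charge-separated transition state. It assumed that only the molecule's own polarisability would ease those developing charges. The forecaster thought that the large substrate should offer some electrostatic help as well.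

B: How did it reach a free-energy barrier from there?

A: The forecaster estimated an electronic barrier from the separated molecules. It then expected the joining of two molecules into one to add a further free-energy cost.

B: What shape would that transition state have?

A: The forecaster reasoned that charge separation would push the transition state late. It expected the ions to gain stabilisation only once the charges were well developed. It expected C6-Br4 to be greatly stretched. It also expected N8-C6 to be fairly advanced and to stay clearly longer than a finished ammonium bond.

B: Good, now the calculation. What stands behind its numbers?

A: The origin of structures and energies is a neural network potential, OrbMol v2. Barriers start from the isolated molecules, in gas-phase free energy (298 K, 1 atm, low modes treated after Grimme), save where noted.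

B: How high is the climb?

A: This step has a barrier of 35.5 kcal/mol. The blind forecast of 23.0 kcal/mol for the barrier proved 12.5 kcal/mol too low. One initial conformer underlies the barrier.

B: What do the two changing bonds look like at the transition state?

A: GFN2-xTB yielded charges and Wiberg bond orders. The computation yields N8-C6 with a bond order of 0.36 in the transition structure and C6-Br4 with a bond order of 0.44.

B: And the three reacting atoms?

A: The computed saddle point has N8-C6-Br4 at 164° at the transition state.

B: Give me N8-C6 in ångströms.

A: The product carries N8-C6 of length 1.51 Å at the product end of the path. The saddle point shows N8-C6 of length 1.95 Å in the transition state. The forecast of 2.05 Å for N8-C6 turned out 0.10 Å too long.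

B: And C6-Br4?

A: The allyl bromide has C6-Br4 of length 1.96 Å in the path's first minimum. In the computed saddle point there is C6-Br4 measuring 2.56 Å in the transition structure. The guess of 2.50 Å for C6-Br4 lay 0.06 Å too short. The potential imitates ωB97M-V in def2-TZVPD.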